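Question: for the one-step fragmentation `[H]/N=[C:3](\N)[C:9](=C)[C:8](=O)[NH2:4]>>C=[C:9]=[C:8]=O.N=[C:3](N)[NH2:4]`, what did a forecast made from the structures alone say about the barrier, the changing bonds and the place of the transition state, and what does the calculation give?

The forecaster could see the drawn structures, the list of bonds that change, and the method and medium to be used. It saw no energy, no length and no bond order from the calculation.

The structures themselves say this. The reactant `[H]/N=[C:3](\N)[C:9](=C)[C:8]([NH2:4])=O` carries two groups on the carbon C9, which also bears a methylene end. One group is an amidine built on C3. The other is a primary amide, in which the carbonyl carbon C8 holds the amino nitrogen N4. In the step, C3-N4 forms. C3-C9 breaks. C8-N4 breaks. The nitrogen therefore moves from C8 to C3, and the molecule parts into two pieces: `C=[C:9]=[C:8]=O`, made of C9, C8, the methylene end and the carbonyl oxygen, and `N=[C:3](N)[NH2:4]`, made of C3 with three nitrogen atoms on it. The four reacting atoms C3, C9, C8 and N4 make up a ring of four atoms at the transition state.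

Now the forecast. The forecaster reasoned that N4 must give up its conjugation with the carbonyl group on the way. It thought that the carbon fragment left behind would be a cumulene of high energy. It also argued that a rearrangement through four centres should have poor orbital overlap, so that the barrier should be large. The forecaster held that C3 would take up a third nitrogen readily and that the nitrogen-rich product would be well stabilized, which should ease the last part of the path. The forecaster inferred that high-lying products should give a transition state that looks like them. It therefore expected a late saddle point. There, C8-N4 should be stretched a good way beyond its starting length, and C3-N4 was expected to be still long, only on its way to closing.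

Next, the geometry from the calculation. The amide bond starts as C8-N4 at 1.35 Å at the reactant end of the path, and the bond to the amidine carbon as C3-C9 at 1.50 Å. The saddle point shows lengths of 1.58 Å for C3-N4 and 1.95 Å for C3-C9 and 1.55 Å for C8-N4 at the transition state. In the separated fragment the calculation gives C3-N4 at 1.38 Å at the product end of the path.

How far has each bond come at that point? For what follows, the bond orders are of Wiberg's kind, in the IAO basis and the charges are IAO charges, at B3LYP-D3(BJ)/def2-SVP. By this measure, C3-N4 stands at 67% of its change in bond order at the transition state, and C3-C9 stands at 52% of its change in bond order. For the amide bond, C8-N4 stands at 39% of its change in bond order. On average, the three forming and breaking bonds have made 52% of their change in bond order on average. As for the sequence, along the path the bonds change in one stage, and along the path C8-N4 lags behind C3-N4. The calculation also gives a synchronicity of 0.86 at the transition state.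

How does the charge sit on the migrating nitrogen and on the carbon that is left behind? The calculation gives -0.48 e on N4 at the reactant end of the path and -0.07 e on C9. At the saddle point it gives -0.30 e on N4 at the transition state and -0.23 e on C9.

How high is the climb? A convention comes before the energies: unless something else is named, an energy here is an electronic energy at ωB97M-V/def2-TZVP on geometries from B3LYP-D3(BJ)/def2-SVP in the gas phase, and a barrier is counted from the minimum at the reactant end of the path. The calculation gives a 93.4 kcal/mol barrier in electronic energy above the minimum at the reactant end of the path at ωB97M-V/def2-TZVP//B3LYP-D3(BJ)/def2-SVP in the gas phase. For the whole step it gives a reaction energy of 53.8 kcal/mol in electronic energy between the minima at the two ends of the path at ωB97M-V/def2-TZVP//B3LYP-D3(BJ)/def2-SVP in the gas phase.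

The verdicts follow, item by item. On the height of the climb: the blind forecast of 58.0 kcal/mol for the barrier in electronic energy above the minimum at the reactant end of the path at ωB97M-V/def2-TZVP//B3LYP-D3(BJ)/def2-SVP in the gas phase came out 35.4 kcal/mol too low. On the new bond to the amidine carbon: the blind forecast of 2.00 Å for C3-N4 at the transition state came out 0.42 Å too long. On the amide bond: the forecast of 1.80 Å for C8-N4 came out 0.25 Å too long. On the place of the saddle point along the path: the blind forecast that the transition state would be late does not hold: the saddle point is central.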